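`C/[N:9]=[C:5](N)/[C:1](C)=[CH:4]\O`

Both members carry the same open chain of four reacting atoms, N9, C5, C1 and C4. N9 bears a methyl group, C1 bears a methyl group, and C4 carries a hydroxyl group and one hydrogen. The amino member is `C/[N:9]=[C:5](N)/[C:1](C)=[CH:4]\O` and the methyl member is `C/[N:9]=[C:5](C)/[C:1](C)=[CH:4]\O`. In each, C4-N9 forms and a ring of four atoms closes, as the whole reaction `C/[N:9]=[C:5](N)/[C:1](C)=[CH:4]\O>>C[N:9]1[C:5](N)=[C:1](C)[CH:4]1O` displays for the amino member. Along the chain, C5-N9 drops to a single bond, C5-C1 rises to a double bond, and C1-C4 drops to a single bond. The one position that varies is the group on C5. C5 is itself a reacting atom, it is bonded directly to N9, and it stands two bonds away from C4.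

From the structures alone, the forecaster reasoned that the barrier of such a closure would depend mostly on the conjugation that the open chain gives up. The forecaster argued that an amino group on C5 would share its lone pair with the imine double bond and would stabilize the open reactant strongly. It reasoned that this stabilization would be largely spent as N9 turns toward C4. The methyl group was expected to offer nothing of that kind to give up. Extra electron density pushed onto N9 was expected to bring no help to the closure. The methyl member was therefore expected to have the lower barrier. The forecaster also guessed a size for the gap between the two barriers.

For the energies, what follows is electronic energy at ωB97M-V/def2-TZVP on geometries from B3LYP-D3(BJ)/def2-SVP in the gas phase wherever nothing else is named, with each barrier counted from the minimum at the reactant end of the path. On the ranking of the two members, the blind forecast that the methyl member would have the lower barrier holds: the barrier in electronic energy above the minimum at the reactant end of the path at ωB97M-V/def2-TZVP//B3LYP-D3(BJ)/def2-SVP in the gas phase for the amino member, 43.9 kcal/mol, is higher than that for the methyl member, 41.4 kcal/mol. The calculation finds that the barrier in electronic energy above the minimum at the reactant end of the path at ωB97M-V/def2-TZVP//B3LYP-D3(BJ)/def2-SVP in the gas phase of the amino member lies 2.5 kcal/mol above that of the methyl member. On the size of the gap, the blind forecast of 3.0 kcal/mol for the gap by which the methyl member would lie below the other, both barriers taken in electronic energy above the minimum at the reactant end of the path at ωB97M-V/def2-TZVP//B3LYP-D3(BJ)/def2-SVP in the gas phase, came out 0.5 kcal/mol too large, which counts as a hit.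

The two transition states come next, and the charges are IAO charges and the bond orders are of Wiberg's kind, in the IAO basis, at B3LYP-D3(BJ)/def2-SVP. As for the place of the saddle point on the path, the transition state is central in both members. For the new bond and its carbon end the calculation finds that the two members are about the same in the share of its change in bond order that C4-N9 has made and the charge on C4, all at the transition state. N9 is the reacting atom next to the varied group, and there the charge on N9 at the transition state of the amino member, -0.36 e, is more negative than that at the transition state of the methyl member, -0.31 e. At the far end of the step, the reaction energy in electronic energy between the minima at the two ends of the path at ωB97M-V/def2-TZVP//B3LYP-D3(BJ)/def2-SVP in the gas phase for the amino member, 13.2 kcal/mol, is higher than that for the methyl member, 6.7 kcal/mol. Which charge on N9 goes with which barrier in this pair? In this pair the lower barrier in electronic energy above the minimum at the reactant end of the path at ωB97M-V/def2-TZVP//B3LYP-D3(BJ)/def2-SVP in the gas phase goes with the less negative charge on N9 at the transition state.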